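In `FC(F)(F)c1cccc(-c2cccc[n:5]2)c1.[CH2:8]1[O:4][O:9]1>>FC(F)(F)c1cccc(-c2cccc[n+:5]2[O-:4])c1.[CH2:8]=[O:9]`, three bonds are marked for change: N5-O4 forms, O4-O9 breaks and O4-C8 breaks. As drawn, from left to right, this step is an oxidation of a pyridine at nitrogen to its N-oxide by a dioxirane.

What becomes of each atom? The drawing settles that. On the left, O4, O9 and C8 make up a three-membered ring, and N5 is the ring nitrogen of a pyridine that carries, on the carbon next to N5, a benzene ring with a trifluoromethyl group. On the right, O4 is bonded to N5 alone, N5 bears a formal plus charge and O4 a formal minus charge. O9 stays on C8, and O9-C8 rises to a double bond, which leaves `C=O` as the other product.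

Where were these structures found? The saddle point and the minima on both sides were optimised at B3LYP-D3(BJ)/def2-SVP in gas phase. Every other level below is a single point on those geometries.

What, then, does a change of level do to the barrier of this one saddle point? Unless something else is named, barriers are counted from the separated molecules and given in electronic energy, in the gas phase, at B3LYP-D3(BJ)/def2-SVP.

Which level comes first? Take the one whose name differs from that of the geometry's own level in the basis set alone. Going from B3LYP-D3(BJ)/def2-SVP to B3LYP-D3(BJ)/def2-TZVP//B3LYP-D3(BJ)/def2-SVP, in electronic energy in the gas phase, moves the barrier, counted from the separated molecules, by 0.5 kcal/mol: the two values count as about the same.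

What of the two levels whose functionals carry other names, each with its own basis set? In the calculation, going from B3LYP-D3(BJ)/def2-SVP to M06-2X/6-31G(d)//B3LYP-D3(BJ)/def2-SVP, in electronic energy in the gas phase, raises the barrier, counted from the separated molecules, by 13.6 kcal/mol. For the next name in the line, going from B3LYP-D3(BJ)/def2-SVP to ωB97M-V/def2-TZVP//B3LYP-D3(BJ)/def2-SVP, in electronic energy in the gas phase, raises the barrier, counted from the separated molecules, by 10.6 kcal/mol.

Two levels remain, and their names differ from each other in the basis set alone. Taking them one at a time, going from B3LYP-D3(BJ)/def2-SVP to ωB97X-D/6-311+G(d,p)//B3LYP-D3(BJ)/def2-SVP, in electronic energy in the gas phase, raises the barrier, counted from the separated molecules, by 5.7 kcal/mol. For the second of them, going from B3LYP-D3(BJ)/def2-SVP to ωB97X-D/def2-TZVP//B3LYP-D3(BJ)/def2-SVP, in electronic energy in the gas phase, raises the barrier, counted from the separated molecules, by 9.6 kcal/mol.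

With the shifts told, how high is the barrier itself at each level? The answer comes in the same sequence, with the geometry's own level at its head. For this saddle point the calculation finds that the barrier in electronic energy above the separated molecules in the gas phase, always with the saddle point and the minima on both sides as optimised at B3LYP-D3(BJ)/def2-SVP, comes to 9.8 kcal/mol at B3LYP-D3(BJ)/def2-SVP, 10.3 kcal/mol at B3LYP-D3(BJ)/def2-TZVP, 23.4 kcal/mol at M06-2X/6-31G(d), 20.4 kcal/mol at ωB97M-V/def2-TZVP, 15.5 kcal/mol at ωB97X-D/6-311+G(d,p) and 19.4 kcal/mol at ωB97X-D/def2-TZVP.

One question is left: what lies between the two sides of the drawing, from `FC(F)(F)c1cccc(-c2ccccn2)c1` and `C1OO1` to `[O-][n+]1ccccc1-c1cccc(C(F)(F)F)c1` and `C=O`?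

The sequence opens with a reaction energy that comes to -32.0 kcal/mol in electronic energy between the separate, relaxed molecules of the two sides at B3LYP-D3(BJ)/def2-SVP in the gas phase. Beside it stands a reaction energy that comes to -30.5 kcal/mol in electronic energy between the separate, relaxed molecules of the two sides at B3LYP-D3(BJ)/def2-TZVP//B3LYP-D3(BJ)/def2-SVP in the gas phase. Next comes a reaction energy that comes to -22.7 kcal/mol in electronic energy between the separate, relaxed molecules of the two sides at M06-2X/6-31G(d)//B3LYP-D3(BJ)/def2-SVP in the gas phase. The calculation continues with a reaction energy that comes to -25.3 kcal/mol in electronic energy between the separate, relaxed molecules of the two sides at ωB97M-V/def2-TZVP//B3LYP-D3(BJ)/def2-SVP in the gas phase. The two levels left give a reaction energy that comes to -29.9 kcal/mol in electronic energy between the separate, relaxed molecules of the two sides at ωB97X-D/6-311+G(d,p)//B3LYP-D3(BJ)/def2-SVP in the gas phase and a reaction energy that comes to -27.6 kcal/mol in electronic energy between the separate, relaxed molecules of the two sides at ωB97X-D/def2-TZVP//B3LYP-D3(BJ)/def2-SVP in the gas phase.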